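`C[C@:9](C(N)=O)([CH2:3][CH:1]=[CH2:7])[CH:2]=[CH2:5]`

Notes to self on what "the barrier" means for this step. Bonds to make and break: C7-C5 forms and C3-C9 breaks. Along with that, C1-C3 rises to a double bond, C9-C2 rises to a double bond, C7-C1 drops to a single bond and C2-C5 drops to a single bond. The whole thing as drawn is `C[C@:9](C(N)=O)([CH2:3][CH:1]=[CH2:7])[CH:2]=[CH2:5]>>C/[C:9](C(N)=O)=[CH:2]/[CH2:5][CH2:7][CH:1]=[CH2:3]`. C9 carries the methyl group and the amide group, plus the allyl arm through C3 and the vinyl arm through C2. The reacting atoms form a ring of six atoms at the transition state, and its shape is a chair.

Only one molecule goes in and one comes out. How high is the saddle point, and how does the answer depend on the kind of energy quoted and on the minimum used as zero?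

Convention for everything below: barriers are counted from the reactant at its lowest located minimum; unless something else is named they are given in electronic energy, in the gas phase, at ωB97M-V/def2-TZVP//B3LYP-D3(BJ)/def2-SVP. In that convention the calculation finds a barrier in electronic energy above the reactant at its lowest located minimum at ωB97M-V/def2-TZVP//B3LYP-D3(BJ)/def2-SVP in the gas phase that comes to 35.8 kcal/mol.

Now through the kinds of energy, one at a time. With the vibrational ground level included, going from electronic energy to electronic energy with zero-point energy at B3LYP-D3(BJ)/def2-SVP in the gas phase moves the barrier, counted from the reactant at its lowest located minimum, by 0.7 kcal/mol, which counts as about the same. That leaves a barrier in electronic energy with zero-point energy above the reactant at its lowest located minimum at ωB97M-V/def2-TZVP//B3LYP-D3(BJ)/def2-SVP in the gas phase that comes to 35.2 kcal/mol. Next the thermal terms: going from electronic energy to enthalpy at B3LYP-D3(BJ)/def2-SVP in the gas phase lowers the barrier, counted from the reactant at its lowest located minimum, by 1.4 kcal/mol. The computed result is a barrier in enthalpy above the reactant at its lowest located minimum at ωB97M-V/def2-TZVP//B3LYP-D3(BJ)/def2-SVP in the gas phase that comes to 34.5 kcal/mol. Then the harmonic free energy, where the saddle point shows a barrier in free energy (harmonic, 1 atm) above the reactant at its lowest located minimum at ωB97M-V/def2-TZVP//B3LYP-D3(BJ)/def2-SVP in the gas phase that comes to 36.6 kcal/mol. What does the handling of the soft vibrations do? Here going from electronic energy to free energy (low modes after Grimme, 1 atm) at B3LYP-D3(BJ)/def2-SVP in the gas phase moves the barrier, counted from the reactant at its lowest located minimum, by 0.3 kcal/mol, which counts as about the same, and I get a barrier in free energy (low modes after Grimme, 1 atm) above the reactant at its lowest located minimum at ωB97M-V/def2-TZVP//B3LYP-D3(BJ)/def2-SVP in the gas phase that comes to 36.1 kcal/mol.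

Starting point of the count. The path from the saddle point back to the reactant side ends in a minimum of its own, which is another place to count from. From there the optimised structures give a barrier in electronic energy above the minimum at the reactant end of the path at ωB97M-V/def2-TZVP//B3LYP-D3(BJ)/def2-SVP in the gas phase that comes to 35.5 kcal/mol.

Finally the standard state. For a dissolved species, the standard state is the reference concentration of one mole per litre at which its free energy is quoted, in place of the reference pressure used for a gas. Quoted that way, this step has a barrier in free energy (harmonic, 1 M) above the reactant at its lowest located minimum at ωB97M-V/def2-TZVP//B3LYP-D3(BJ)/def2-SVP in the gas phase that comes to 36.6 kcal/mol.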